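In `CCC[C-:2]([C:6](C)=[CH2:8])[N+:5](C)=[CH2:3]>>CCC[C:2]1=[C:6](C)[CH2:8][CH2:3][N:5]1C` the one bond to be made is C3-C8. As drawn, nothing comes apart. N5-C3 drops to a single bond, C6-C8 drops to a single bond, and C2-C6 rises to a double bond. The product, `CCC[C:2]1=[C:6](C)[CH2:8][CH2:3][N:5]1C`, holds a five-membered ring, with N5 and C2 as neighbours in it.

That is the propyl member. Its counterpart, `[CH2:8]=[C:6](C)[C-:2]([N+:5](=[CH2:3])C)[Si](C)(C)C`, is the trimethylsilyl member, and it differs in the group on C2 and in nothing else. Where does that group sit? C2 is not an end of C3-C8: it is joined to N5 and to C6, and each of these is joined to one end of the new bond. C2 is, though, an end of C2-C6, which is drawn single on one side and double on the other. The varied group therefore stands on an atom of the reacting framework, one atom removed from the new bond.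

What has to be known before anything is said about this group? Does a change at that position reach the barrier at all, and by how much? How far has the new bond come in each member at the saddle point? And where does each step end?

The barrier needs its terms stated: unless something else is named, barriers are counted from the reactant at its lowest located minimum and given in electronic energy, in the gas phase, at ωB97M-V/def2-TZVP//B3LYP-D3(BJ)/def2-SVP. In the calculation, going from the propyl member to the trimethylsilyl member raises the barrier in electronic energy above the reactant at its lowest located minimum at ωB97M-V/def2-TZVP//B3LYP-D3(BJ)/def2-SVP in the gas phase by 2.2 kcal/mol, from 8.2 kcal/mol to 10.4 kcal/mol.

That figure alone says nothing about the saddle points themselves. How far has C3-C8 come in each member? A measure has to be fixed for that question: bond orders are Wiberg bond orders in the IAO basis, at B3LYP-D3(BJ)/def2-SVP. Set side by side, the share of its change in bond order that C3-C8 has made at the transition state of the propyl member, 27%, and that at the transition state of the trimethylsilyl member, 26%, are about the same. And where on the path do the two saddle points lie? The optimised structures answer this: the transition state is early in both members.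

Where does each step end? The ring closure has to be weighed from reactant to product, and the two members can be compared directly: the reaction energy in electronic energy between the reactant and the product, each at its lowest located minimum at ωB97M-V/def2-TZVP//B3LYP-D3(BJ)/def2-SVP in the gas phase for the trimethylsilyl member, -46.1 kcal/mol, is higher than that for the propyl member, -51.8 kcal/mol.

One question remains: how far does the gap between the members hang on the method? A second reading comes from the geometry calculation itself: the barrier in electronic energy above the reactant at its lowest located minimum at B3LYP-D3(BJ)/def2-SVP in the gas phase for the trimethylsilyl member, 9.9 kcal/mol, is higher than that for the propyl member, 8.8 kcal/mol.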